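`C[B:5](C)[O:2][CH:9]=[CH2:8].COC[CH:4]=[O:1]>>COC[C@@H:4]([CH2:8][CH:9]=[O:2])[O:1][B:5](C)C`

`C[B:5](C)[O:2][CH:9]=[CH2:8].[CH2:4]=[O:1]>>C[B:5](C)[O:1][CH2:4][CH2:8][CH:9]=[O:2]`

One class holds both reactions shown: taken from left to right as drawn, either one is an aldol addition of a boron enolate to an aldehyde over a ring of six in which boron passes from the enolate's oxygen to the aldehyde's.

One swap separates the two: the methoxymethyl member carries a methoxymethyl group on C4, and the hydrogen member carries a hydrogen atom in that spot. Left-hand side, for each: two separate molecules. One is the boron enolate, with B5 on O2 and two methyl groups on B5, and a double bond between C8 and C9. The other is the aldehyde, with C4 double-bonded to O1; in the hydrogen member that partner is formaldehyde. Right-hand side, for each: one open-chain molecule, running O1, C4, C8, C9, O2, with boron now on O1 and an aldehyde end at C9. Bond changes, for both members: C8-C4 forms, B5-O1 forms, and O2-B5 breaks. C8-C9 drops to a single bond, O1-C4 drops to a single bond, and C9-O2 rises to a double bond. Note for later: the swapped group sits directly on C4, an atom whose bonds change, on both sides. In the methoxymethyl product C4 is a stereocentre as drawn; in the hydrogen product C4 is a methylene.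

A difference of 1.0 kcal/mol or less is too close to call; above that, the lower reaction energy is the more negative or less positive one; at neither level is a structure relaxed again: reactants and products stand as optimised at B3LYP-D3(BJ)/def2-SVP; both reaction energies are defined alike: the difference between the separate, relaxed molecules of the two sides, with the left-hand side subtracted; the reaction energies compared are electronic ones, for the gas phase.

At B3LYP-D3(BJ)/def2-SVP the reaction energy of the methoxymethyl member is -31.5 kcal/mol and that of the hydrogen member -33.5 kcal/mol; the hydrogen member's reaction energy is the lower of the two, by 2.0 kcal/mol.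

The reaction energies at B3LYP-D3(BJ)/def2-TZVP are -25.9 kcal/mol (the methoxymethyl member) and -28.5 kcal/mol (the hydrogen member): a difference of 2.6 kcal/mol, and the hydrogen member lies lower.

The difference, the hydrogen member's reaction energy less the methoxymethyl member's, is itself a reaction energy: that of a formal exchange, the hydrogen member's reaction run forwards and the methoxymethyl member's run backwards.

On going from B3LYP-D3(BJ)/def2-SVP to B3LYP-D3(BJ)/def2-TZVP the reaction energy of the methoxymethyl member shifts by +5.6 kcal/mol, the one of the hydrogen member by +5.0 kcal/mol; with its sign, the difference is -2.0 kcal/mol before and -2.6 kcal/mol after the change, 0.6 kcal/mol apart.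

From 38 reactions of this class 43 pairs were formed and counted: by size, reaction energies shift by 5.2 kcal/mol in the median and differences change by 0.3 kcal/mol; eight in ten differences change by no more than 0.8 kcal/mol; a lower member is named at B3LYP-D3(BJ)/def2-SVP in 29 pairs; at B3LYP-D3(BJ)/def2-TZVP that member stays lower in 26, gives way in none, and the call is too close in 3; the pairs counted for the class include this pair.

On a further pair from this class, the difference at B3LYP-D3(BJ)/def2-TZVP can be put equal to the one at B3LYP-D3(BJ)/def2-SVP, a rule that is off by 0.8 kcal/mol or less eight times out of ten; in 26 of the 29 ranked pairs the lower member stays the same; one reaction energy alone shifts by 5.2 kcal/mol in the median, at least double the 0.3 kcal/mol of a difference; whether either level is right in itself, these counts do not say.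

This pair: a change of 0.6 kcal/mol in the difference, within the 0.8 kcal/mol that covers eight pairs in ten; the ranking is the same both times: the hydrogen member lies lower at B3LYP-D3(BJ)/def2-SVP and at B3LYP-D3(BJ)/def2-TZVP.

How often such an estimate holds was counted on some computed cases of the class; for further cases it may hold less often.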